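`CC(=O)[C:7](C)=[N+:5]=[N-:9].Cl[C:1]#[CH:8]>>CC(=O)[C@@:7]1(C)[N:5]=[N:9][C:1](Cl)=[CH:8]1`

`CC(=O)[C:7](C)=[N+:5]=[N-:9].N#C[C:1]#[CH:8]>>CC(=O)[C@@:7]1(C)[N:5]=[N:9][C:1](C#N)=[CH:8]1`

The two reactions drawn here belong to one class: read from left to right, each is a 1,3-dipolar cycloaddition of a diazo compound to an alkyne.

The single change between the two structures stands on C1: the chloro member carries a chlorine atom there, and the cyano member carries a cyano group. The diazo compound is the same molecule in both reactions, a diazo ketone in which C7 bears a methyl group and an acetyl group and is joined to N5, with N5 formally positive and the terminal N9 formally negative. The alkyne in each reaction has the triple bond C8-C1, with a hydrogen atom on C8 and the changed group on C1.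

In both members, two bonds form: C7-C8 joins the diazo carbon to the hydrogen-bearing alkyne carbon, and N9-C1 joins the terminal nitrogen to the substituted alkyne carbon. No bond breaks outright in either drawing. C7-N5 drops to a single bond, and C8-C1 drops to a double bond. The changed group is thus attached directly to a reacting atom, C1, which gains a bond. Each product is a ring of five atoms, running C7, N5, N9, C1, C8, with double bonds between N5 and N9 and between C1 and C8. C7, now a ring carbon, keeps its methyl and acetyl groups.

The geometries come from the gas phase for both media; all barriers here are electronic energies from one level, B3LYP-D3(BJ)/def2-SVP; gaps of 1.0 kcal/mol or less are left uncalled; the two barriers have the same kind of zero: the separated molecules.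

In the gas phase the barrier is 13.4 kcal/mol for the chloro member and 9.7 kcal/mol for the cyano member; the cyano member's is the lower by 3.7 kcal/mol.

In a conductor-like polarizable continuum model of acetonitrile one finds a barrier of 15.2 kcal/mol for the chloro member and of 9.4 kcal/mol for the cyano member: the cyano member has the lower barrier, by 5.8 kcal/mol.

Set against the gas phase, the conductor-like model of acetonitrile moves the chloro member's barrier by +1.8 kcal/mol and the cyano member's by -0.3 kcal/mol; the gap between the two, counted as the cyano member's barrier less the chloro member's, changes from -3.7 kcal/mol to -5.8 kcal/mol, by 2.1 kcal/mol.

For the 326 pairs counted in this class, which 312 reactions make up, the same change of medium moves a barrier by 1.5 kcal/mol in the median and a pair's gap by 0.6 kcal/mol, sizes without sign; eight of ten gaps move by 1.4 kcal/mol or less; among the 225 pairs with a called gap in the gas phase the order is the same in the conductor-like model of acetonitrile for 203, the other way round for 1 and too close to call for 21; the count takes in this pair too.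

When a further pair of the class is taken up, carry the gap over from the gas phase to the conductor-like model of acetonitrile unchanged and allow 1.4 kcal/mol, which covers eight cases of ten; the barriers themselves move at least twice as far: 1.5 kcal/mol in the median against 0.6 kcal/mol; how true the continuum model is lies outside these numbers.

This pair's own move of the gap, 2.1 kcal/mol, lies beyond the 1.4 kcal/mol that covers eight cases of ten; the order of the two holds, with the cyano member the lower in the gas phase as in the conductor-like model of acetonitrile.

How often such an estimate holds was counted on some computed cases of the class; for further cases it may hold less often.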